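Let us put `C=[C:3]([O:6][C:5](N)=O)[O:7]N` on the board and read what sits around the reacting atoms. C3 is the inner carbon of a terminal alkene: a methylene end on one side, and two oxygens on the other. One of them, O7, carries an amino group. The second oxygen, O6, is the link to the carbonyl carbon C5, and C5 bears its own carbonyl oxygen and an amino group. So C3, O6 and C5 form a chain as drawn, and O7 hangs on C3 at the head of that chain.

Now the products, `N[O:7][C:5](N)=O` and `C=[C:3]=[O:6]`. O7 has moved with its amino group onto the carbonyl carbon: C5-O7 forms. The old link C5-O6 breaks, and C3-O7 breaks. What remains of the alkene part keeps O6, and C3-O6 rises to a double bond, next to the carbon-carbon double bond that was there from the start. At the saddle point the reacting atoms C3, O6, C5 and O7 form a ring of four atoms. All structures along this path, the saddle point and the minima on both sides of it, were optimised at B3LYP-D3(BJ)/def2-SVP; every other level enters as a single point on those structures.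

Two questions go up on the board. How high is the barrier for this exchange of oxygens at C5? And by how much does that number differ when we change the level?

Before any number we fix our convention: energies are given in electronic energy at B3LYP-D3(BJ)/def2-SVP in the gas phase, unless something else is named, and a barrier is counted from the minimum at the reactant end of the path.

For the barrier we take the levels by name, one after another: keeping the structures of the saddle point and of the minima on both sides as B3LYP-D3(BJ)/def2-SVP gave them, the barrier in electronic energy above the minimum at the reactant end of the path in the gas phase is 42.6 kcal/mol at B3LYP-D3(BJ)/def2-SVP, 43.7 kcal/mol at B3LYP/def2-SVP, 47.7 kcal/mol at M06-2X/def2-TZVP and 44.7 kcal/mol at ωB97M-V/def2-TZVP.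

The reaction energies get a paragraph of their own. At the geometry's own level we find a 0.4 kcal/mol reaction energy in electronic energy between the minima at the two ends of the path at B3LYP-D3(BJ)/def2-SVP in the gas phase. With the dispersion term left out we have a -0.3 kcal/mol reaction energy in electronic energy between the minima at the two ends of the path at B3LYP/def2-SVP//B3LYP-D3(BJ)/def2-SVP in the gas phase. Next comes a 1.3 kcal/mol reaction energy in electronic energy between the minima at the two ends of the path at M06-2X/def2-TZVP//B3LYP-D3(BJ)/def2-SVP in the gas phase. The fourth entry is a -0.2 kcal/mol reaction energy in electronic energy between the minima at the two ends of the path at ωB97M-V/def2-TZVP//B3LYP-D3(BJ)/def2-SVP in the gas phase.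

Now the shifts of the barrier against the geometry's own level, in the same order. As for the dispersion term, at B3LYP-D3(BJ)/def2-SVP, in electronic energy, the D3(BJ) dispersion term lowers the barrier, counted from the minimum at the reactant end of the path, by 1.1 kcal/mol. For the next level on our board, going from B3LYP-D3(BJ)/def2-SVP to M06-2X/def2-TZVP//B3LYP-D3(BJ)/def2-SVP, in electronic energy in the gas phase, raises the barrier, counted from the minimum at the reactant end of the path, by 5.1 kcal/mol. And for the remaining one, going from B3LYP-D3(BJ)/def2-SVP to ωB97M-V/def2-TZVP//B3LYP-D3(BJ)/def2-SVP, in electronic energy in the gas phase, raises the barrier, counted from the minimum at the reactant end of the path, by 2.1 kcal/mol.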